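What can be read off the drawings before any energy is asked for? The ylide `[CH2-:1]/[N+:2](C)=[CH:3]/C(C)=O` carries an acetyl group on C3 and a methyl group on N2, while its other end, C1, is a bare methylene. Its partner is the alkene `[CH2:6]=[CH:5]C(F)(F)F` in one member and the alkene `[CH2:6]=[CH:5][Se]C` in the other. C6 is a methylene end in both alkenes, and the group that varies stands on C5, an atom that gains a bond to C1. The new bonds are C3-C6 and C1-C5, and the product `CC(=O)[C@H]1C[C@@H](C(F)(F)F)CN1C` has a five-membered ring. The change sits directly on a reacting atom, and nothing else separates the two members.

What would one expect from these structures? The forecaster reasoned that the ylide would keep a high-lying filled orbital on C1 and act as a nucleophilic partner. It reasoned that such a partner would pair best with an alkene with a lowered empty orbital. The trifluoromethyl group was expected to do this strongly by induction. The methylseleno group was expected to act mainly as a lone-pair donor and to leave its alkene less electrophilic. The forecaster judged that the compensating effects of selenium would be weaker than that induction. The forecaster concluded that the trifluoromethyl alkene would react over the lower barrier and that the methylseleno alkene would lag behind it.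

The energies come first: unless something else is named, an energy here is an electronic energy at ωB97M-V/def2-TZVP on geometries from B3LYP-D3(BJ)/def2-SVP in the gas phase, and a barrier is counted from the separated molecules. On the two barriers, the blind forecast that the trifluoromethyl member would have the lower barrier holds: the barrier in electronic energy above the separated molecules at ωB97M-V/def2-TZVP//B3LYP-D3(BJ)/def2-SVP in the gas phase for the methylseleno member, 2.9 kcal/mol, is higher than that for the trifluoromethyl member, -0.6 kcal/mol. The blind forecast of 2.5 kcal/mol for the gap by which the trifluoromethyl member would lie below the other, both barriers taken in electronic energy above the separated molecules at ωB97M-V/def2-TZVP//B3LYP-D3(BJ)/def2-SVP in the gas phase, came out 1.0 kcal/mol too small, which counts as a hit. Set side by side in the calculation, the barrier in electronic energy above the separated molecules at ωB97M-V/def2-TZVP//B3LYP-D3(BJ)/def2-SVP in the gas phase of the methylseleno member lies 3.5 kcal/mol above that of the trifluoromethyl member.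

What has to be known next is what each transition state looks like. The varied group sits on C5. The bond to examine is C1-C5. C1-C5 at the transition state of the methylseleno member, 2.33 Å, is shorter than that bond at the transition state of the trifluoromethyl member, 2.38 Å. Is the other forming bond, C3-C6, any different from C1-C5 within each member? Taken member by member, C3-C6 at the transition state of the trifluoromethyl member, 2.39 Å, and C1-C5, 2.38 Å, are about the same. C1-C5 at the transition state of the methylseleno member, 2.33 Å, is shorter than C3-C6, 2.38 Å.

A length is still only a length: how far has each bond come in terms of its order? The bond orders are of Wiberg's kind, in the IAO basis, at B3LYP-D3(BJ)/def2-SVP. The two members are about the same in the C3-C6 distance, the share of its change in bond order that C3-C6 has made and the share of its change in bond order that C1-C5 has made, all at the transition state. At the transition state of the trifluoromethyl member, C1-C5 and C3-C6 are about equally far along, and at the transition state of the methylseleno member, C1-C5 and C3-C6 are about equally far along. Where does each saddle point stand on the path from reactants to product? The transition state is early in both members.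

And where does the step end? The reaction energy in electronic energy between the separate, relaxed molecules of the two sides at ωB97M-V/def2-TZVP//B3LYP-D3(BJ)/def2-SVP in the gas phase for the trifluoromethyl member, -62.4 kcal/mol, is lower than that for the methylseleno member, -59.0 kcal/mol.

One check remains: what do the two barriers look like at the level of the geometries themselves? The barrier in electronic energy above the separated molecules at B3LYP-D3(BJ)/def2-SVP in the gas phase for the methylseleno member, 0.0 kcal/mol, is higher than that for the trifluoromethyl member, -4.7 kcal/mol.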